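What happens when these two molecules meet, `Cl[c:6]1o[cH:9][cH:5][cH:3]1.O=C1C=CC(=O)[CH:1]=[C:4]1Br>>O=C1C=CC(=O)[C@@H:1]2[C@@:6]3(Cl)O[C@H:9]([CH:5]=[CH:3]3)[C@:4]12Br`, how high is the barrier, and what does the transition state look like?

On seeing these structures, the first thing a forecaster would expect is electron density passing from the ring with the oxygen and the chlorine to the ring with the two carbonyl groups. As drawn, from left to right, this step is a Diels-Alder reaction. Partner A is `Cl[c:6]1[cH:3][cH:5][cH:9]o1`, which bears C3, C5, C6 and C9, and partner B is `O=C1C=CC(=O)[C:4](Br)=[CH:1]1`, which bears C1 and C4.

Let us read the drawing slowly. C6 bears the chlorine and stands next to the ring oxygen, and C9 stands on the other side of that oxygen. C1 and C4 are the doubly bonded carbons of the other ring, and the bromine sits on C4. Two bonds form, C6-C1 and C9-C4. C3-C5 rises to a double bond, while C6-C3, C5-C9 and C1-C4 each drop to a single bond.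

Now follow the forecaster. The forecaster reasoned that partner B would be a strong electron acceptor. It expected the bromine on C4 and the two carbonyl groups to strengthen that pull. The forecaster argued that partner A would pay a price for reacting, and that the chlorine on C6 would withdraw density from it. The forecaster concluded that partner A would be only moderately nucleophilic. The forecaster inferred a barrier from that balance of pull and price. For the two new bonds, the forecaster reasoned that C9 would carry the larger frontier coefficient. It thought that C4 would be the more electrophilic end of the double bond. The forecaster concluded that C9-C4 would be the more advanced bond, and that C6-C1 would be the less advanced one. It pictured partial bonding at both ends, and it concluded that the transition state would be central.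

With that on the table, we can turn to the calculation. It locates a saddle point with a single imaginary frequency of 526i cm-1, and along the path the bonds change in one stage. At the transition state the reacting atoms form a ring of six atoms, and the arrangement is endo.

Take the bond from C6 to C1, where the saddle point has C6-C1 at 2.01 Å at the transition state. The forecast of 2.38 Å for C6-C1 turned out 0.37 Å too long. At the other end of the ring, the optimised structure has C9-C4 at 2.13 Å. The forecast of 2.16 Å for C9-C4 turned out 0.03 Å too long, which counts as a hit. In the product, the finished bonds stand with C6-C1 at 1.58 Å at the product end of the path and C9-C4 at 1.57 Å.

How far have the bonds come at the saddle point? A word on terms helps here: by bond order is meant the Wiberg bond order in the IAO basis, by charge the IAO charge, at B3LYP-D3(BJ)/def2-SVP. The bond order of C6-C1 at the transition state, 0.48, is larger than that of C9-C4, 0.42. C6-C1 has covered 52% of the way to its product bond order at the transition state, and C9-C4 has covered 45% of the way to its product bond order. The forecast that C9-C4 would be the more advanced bond therefore does not hold. Inside partner A, the same point has a bond order of 1.62 for C3-C5, a bond order of 1.18 for C6-C3 and a bond order of 1.24 for C5-C9. Partner B has a bond order of 1.29 for C1-C4. The two forming bonds have made 49% of their change in bond order on average, and the pair shows a synchronicity of 0.92 at the transition state. In the motion across the saddle, C6-C1 makes up 59% of the stretching of the two forming bonds in the imaginary mode, and C9-C4 makes up 41% of the stretching of the two forming bonds in the imaginary mode. Turning to the look of the transition state, the blind forecast that the transition state would be central holds: this is a central transition state.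

Next come the orbitals and the charge. The gap from the HOMO of partner A to the LUMO of partner B at B3LYP-D3(BJ)/def2-SVP, 2.4 eV, is smaller than the gap from the HOMO of partner B to the LUMO of partner A at B3LYP-D3(BJ)/def2-SVP, 7.7 eV. Partner A has given up 0.22 e of charge at the transition state, and partner B has taken up 0.22 e of charge at the transition state.

That leaves the energies, and here is the convention for them: what follows is electronic energy at ωB97M-V/def2-TZVP on geometries from B3LYP-D3(BJ)/def2-SVP in the gas phase, with each barrier counted from the separated molecules, wherever nothing else is named. The step as a whole comes out with a reaction energy of -12.6 kcal/mol in electronic energy between the separate, relaxed molecules of the two sides at ωB97M-V/def2-TZVP//B3LYP-D3(BJ)/def2-SVP in the gas phase. For the climb itself, we can compare several levels. On the geometries optimised at B3LYP-D3(BJ)/def2-SVP, the saddle point's and those of the minima on both sides, the barrier in electronic energy above the separated molecules in the gas phase comes to 14.4 kcal/mol at B3LYP-D3(BJ)/def2-SVP, 13.6 kcal/mol at B3LYP-D3(BJ)/6-31G(d), 18.9 kcal/mol at B3LYP-D3(BJ)/def2-TZVP, 14.0 kcal/mol at M06-2X/6-31G(d) and 16.4 kcal/mol at ωB97M-V/def2-TZVP. The blind forecast of 16.5 kcal/mol for the barrier in electronic energy above the separated molecules at ωB97M-V/def2-TZVP//B3LYP-D3(BJ)/def2-SVP in the gas phase turned out 0.1 kcal/mol too high, which counts as a hit.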